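`Clc1ccc([C:5]#[N+:4][S-:7])cc1.c1coc([CH:6]=[CH2:8])n1>>Clc1ccc([C:5]2=[N:4][S:7][CH2:8][C@@H:6]2c2ncco2)cc1`

`Fc1ccccc1[C:5]#[N+:4][S-:7].c1coc([CH:6]=[CH2:8])n1>>Fc1ccccc1[C:5]1=[N:4][S:7][CH2:8][C@H:6]1c1ncco1`

Taken from left to right as drawn, each of the two reactions is a 1,3-dipolar cycloaddition of a nitrile sulfide to an alkene.

Same in both the 4-chlorophenyl member and the 2-fluorophenyl member: the alkene on the left-hand side, an oxazole ring joined to C6 through the carbon between its oxygen and nitrogen, with C6 double-bonded to the terminal C8. Beside it on the left stands the nitrile sulfide: C5 is triple-bonded to N4, and N4 carries S7, with a formal plus charge on N4 and a formal minus charge on S7. The right-hand side is one molecule with no formal charges, built around a five-membered ring of C5, N4, S7, C8 and C6. It has two new bonds: C5-C6 forms, and S7-C8 forms. As drawn, C5-N4 is triple on the left and double on the right, and C6-C8 drops to a single bond. The one group that changes from member to member is the aryl group on C5: 4-chlorophenyl in the 4-chlorophenyl member, 2-fluorophenyl in the 2-fluorophenyl member. On both sides it sits directly on C5, an atom whose bonds change. On the left C5 is the nitrile carbon; on the right it is the ring carbon double-bonded to N4 and bonded to C6. The halogen sits further off: chlorine on the benzene carbon opposite the one bonded to C5, fluorine on the benzene carbon next to that one.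

The structures of reactants and products were optimised once, in the gas phase, and both media use them; reaction energies are ranked with their signs, the more negative being the lower, and not ranked at 1.0 kcal/mol or less apart; the level B3LYP-D3(BJ)/def2-SVP and electronic energy are common to the four reaction energies; right-hand side less left-hand side, taken between the separate, relaxed molecules of the two sides: that is either member's reaction energy. The 4-chlorophenyl member has a reaction energy of -40.8 kcal/mol in the gas phase, the 2-fluorophenyl member one of -40.2 kcal/mol: too close to call, the difference being 0.6 kcal/mol. The 4-chlorophenyl member's reaction energy in a conductor-like polarizable continuum model of acetonitrile amounts to -38.8 kcal/mol, the 2-fluorophenyl member's to -37.5 kcal/mol: the 4-chlorophenyl member is lower in reaction energy by 1.3 kcal/mol. Run the 2-fluorophenyl member's reaction forwards and the 4-chlorophenyl member's backwards, on paper: the energy of that exchange is the 2-fluorophenyl member's reaction energy less the 4-chlorophenyl member's. On going from the gas phase to the conductor-like model of acetonitrile the reaction energy of the 4-chlorophenyl member shifts by +2.0 kcal/mol, the one of the 2-fluorophenyl member by +2.7 kcal/mol; with its sign, the difference is +0.6 kcal/mol before and +1.3 kcal/mol after the change, 0.7 kcal/mol apart. The count for this class covers 1,131 pairs built from 621 reactions: a pair's difference changes by a median of 0.8 kcal/mol, against 2.7 kcal/mol for a reaction energy alone, both as sizes; in eight pairs out of ten the change is 1.6 kcal/mol or less; ranking is possible in the gas phase for 879 pairs: in the conductor-like model of acetonitrile the ranking comes out the same in 811, opposite in 2, too close to call in 66; this pair is one of the pairs counted for the class. In the case of one more pair from this class, no correction is applied: the difference in the gas phase is taken over in the conductor-like model of acetonitrile, and eight times out of ten that misses by 1.6 kcal/mol or less; of the 879 ranked pairs the ranking survives in 811; one reaction energy alone shifts by 2.7 kcal/mol in the median, at least double the 0.8 kcal/mol of a difference; the accuracy of the continuum model is not what these counts test. For this pair the rule is off by 0.7 kcal/mol, a miss within the 1.6 kcal/mol that covers eight pairs in ten; in the gas phase no lower member can be named, while in the conductor-like model of acetonitrile the 4-chlorophenyl member lies lower.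

How often such an estimate holds was counted on some computed cases of the class; for further cases it may hold less often.

B3LYP-D3(BJ)/def2-SVP puts the gas-phase reaction energies too high: on the same geometries ωB97M-V/def2-TZVP gives -49.9 kcal/mol for the 4-chlorophenyl member and -49.0 kcal/mol for the 2-fluorophenyl member.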